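Which groups sit on or next to the reacting atoms of this step, drawn as `CO[C@@H:4]1[C:2](=O)[CH:8]=[C:5]1Cc1ccccc1>>CO/[CH:4]=[C:5](\Cc1ccccc1)[CH:8]=[C:2]=O`?

The step drawn here, read from left to right, is an electrocyclic ring opening of a cyclobutenone to a vinylketene.

The reactant, `CO[C@@H:4]1[C:2](=O)[CH:8]=[C:5]1Cc1ccccc1`, has a four-membered ring of the carbon atoms C2, C4, C5 and C8. C2 is the carbonyl carbon, bonded to its oxygen and to the ring atoms C4 and C8. C4 is the saturated ring atom: it bears a methoxy group and one hydrogen, and it is drawn as a stereocentre. C5 bears a benzyl group, and C8 bears one hydrogen. C8 and C5 share the double bond of the ring. The carbonyl carbon therefore has the methoxy-bearing carbon on one side and the alkene carbon C8 on the other.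

Which bond is cut? C2-C4 breaks: this is the bond between the carbonyl carbon and the methoxy-bearing carbon. No bond forms between atoms that are apart in the reactant, and the ring is gone with this one break.

What happens to the other three ring bonds? C2-C8 rises to a double bond. C5-C4 rises to a double bond. C8-C5 drops to a single bond.

What is new in the product? `CO/[CH:4]=[C:5](\Cc1ccccc1)[CH:8]=[C:2]=O` is an open chain with the atoms in the row C4, C5, C8, C2. C2 now stands at the end of the chain as a ketene carbon, with one double bond to C8 and one to its oxygen. C4 is now an alkene carbon and no longer a stereocentre, and the structure is drawn with the methoxy group and the benzyl group on the same side of the C5-C4 double bond.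

Counted from the reactant at its lowest located minimum; in this class one molecule passes through the saddle point; all at B3LYP-D3(BJ)/def2-SVP in the gas phase, the geometries and harmonic frequencies too. Zero-point energy is what a molecule's vibrations keep at absolute zero; a barrier takes in its change from starting point to saddle point. This reaction's barrier: 22.6 kcal/mol in electronic energy, 20.6 kcal/mol with zero-point energy; the correction is -2.0 kcal/mol. 606 reactions counted for the class: a median correction of -1.7 kcal/mol, four in five between -1.9 kcal/mol and -1.5 kcal/mol. For a further reaction of the class: its electronic barrier less 1.7 kcal/mol, margin 0.2 kcal/mol: enough in at least four of five counted reactions. 22.6 kcal/mol less 1.7 kcal/mol leaves 20.9 kcal/mol; computed: 20.6 kcal/mol; the gap, 0.3 kcal/mol, lies outside the margin.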